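The forecaster could see the structures and the two bonds that change. It could see no energy and no distance from the calculation. The step in front of it was this: `c12c(c([nH]c1-c1ccccc1)-c1ccccc1)C[N:2](CCC[CH2:3][Br:1])C2>>[Br-:1].c1(ccccc1)-c1c2c(C[N+:2]3(CCC[CH2:3]3)C2)c([nH]1)-c1ccccc1`

The step is a ring closure in which an amine expels bromide from its own chain.

What do the structures show? The reactant is a pyrrole with two phenyl groups, fused to a second five-membered ring that holds a tertiary amine nitrogen. That nitrogen is N2. C3 is the terminal carbon of the chain on N2 and bears Br1. C3-N2 forms and Br1-C3 breaks. The product holds a new five-membered ring on a cationic nitrogen, with bromide as the anion.

How high should the barrier be? The forecaster reasoned that two neutral groups would become a cation and an anion. It expected the separation of those charges to be paid for largely in the electrostatic energy of the transition state. It judged the nitrogen a fairly good nucleophile. It judged bromide a good leaving group and the primary carbon open to attack. The distant phenyl groups and the pyrrole hydrogen should hardly touch the barrier. The forecaster expected a barrier below that of the intermolecular case because it assumed the reactants to be preorganised.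

Where should the two bonds stand at the transition state? The forecaster pictured a late transition state. It reasoned that the bond to nitrogen would have to be formed to a large extent before the halide could depart with enough charge. It expected Br1-C3 to be stretched and C3-N2 to be longer than in the product.

Now the calculation. A neural network potential named OrbMol v2 gave geometries and energies. Values are gas-phase free energy (1 atm, 298 K, low modes after Grimme), counted from the minimum on the reactant side, unless noted.

How do the two sides of the step compare? The step comes with a -0.5 kcal/mol reaction energy from one end of the path to the other, the products staying together as an ion pair.

How high does the barrier lie? The calculation arrives at a barrier that comes to 26.3 kcal/mol. The blind guess of 24.0 kcal/mol for the barrier was 2.3 kcal/mol too low. The barrier comes from one initial conformer.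

Next, the bonds. GFN2-xTB gave the Wiberg bond orders. The saddle point shows a C3-N2 bond order of 0.33 at the saddle and a Br1-C3 bond order of 0.56. By these bond orders, the saddle lies earlier than the late transition state that the forecaster pictured.

What of the carbon-bromine distance? The optimised structures show Br1-C3 at 1.95 Å at the reactant end and a Br1-C3 distance of 2.48 Å at the saddle point. The guess of 2.50 Å for Br1-C3 lay 0.02 Å too long.

And the new carbon-nitrogen bond? The computed structures give C3-N2 of length 1.50 Å at the product end and a C3-N2 distance of 2.02 Å at the transition state. The forecast of 2.05 Å for C3-N2 lay 0.03 Å too long. The potential mimics ωB97M-V with def2-TZVPD.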